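`C[C@@:7]1(c2cccc([N+](=O)[O-])c2)[CH:6]=[CH:5][CH2:3]1>>C/[C:7](c1cccc([N+](=O)[O-])c1)=[CH:6]/[CH:5]=[CH2:3]`

`C[C@@:7]1(c2ccccc2F)[CH:6]=[CH:5][CH2:3]1>>C/[C:7](c1ccccc1F)=[CH:6]/[CH:5]=[CH2:3]`

As drawn, from left to right, either reaction is an electrocyclic ring opening of a cyclobutene.

The single change between the two structures is the aryl group on C7: the 3-nitrophenyl member carries a phenyl ring with a nitro group, the 2-fluorophenyl member a phenyl ring with a fluorine atom. Each reactant is a cyclobutene, a four-membered carbon ring with one double bond in it. The ring runs through C7, C6, C5 and C3; C6 and C5 are the two alkene carbons, C3 is a methylene, and C7 is a quaternary carbon bearing the methyl group and the aryl group. In both reactions the bond that breaks is C7-C3, which opens the ring. C7-C6 rises to a double bond, C5-C3 rises to a double bond, and C6-C5 drops to a single bond. The varied group sits directly on C7, an atom that loses a bond in the reaction. Within the aryl ring, the fluorine stands on the carbon next to the one attached to C7, the nitro group on the carbon beyond that one. Each product is an open-chain diene, with a terminal methylene at C3 and the methyl and aryl groups on C7 at the other end of the chain.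

Which barrier is the lower is said only for gaps over 1.0 kcal/mol; each structure is the one optimised in the gas phase, with the solvent model added by a single-point calculation; the barriers are given in electronic energy, all of them at B3LYP-D3(BJ)/def2-SVP; for either member a barrier is the height above the reactant at its lowest located minimum.

In the gas phase the calculation gives 32.7 kcal/mol for the 3-nitrophenyl member and 34.0 kcal/mol for the 2-fluorophenyl member: the 3-nitrophenyl member has the lower barrier, by 1.3 kcal/mol.

In a conductor-like polarizable continuum model of acetonitrile, the 3-nitrophenyl member has a barrier of 32.3 kcal/mol and the 2-fluorophenyl member one of 33.9 kcal/mol; between the two lies a gap of 1.6 kcal/mol, the 3-nitrophenyl member being the lower.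

From the gas phase to the conductor-like model of acetonitrile the 3-nitrophenyl member's barrier moves by -0.4 kcal/mol and the 2-fluorophenyl member's by -0.1 kcal/mol: the gap (the 2-fluorophenyl member's barrier less the 3-nitrophenyl member's) goes from +1.3 kcal/mol to +1.6 kcal/mol and so moves by 0.3 kcal/mol.

Across 177 counted pairs of 120 reactions in this class, barriers move by 0.2 kcal/mol in the median, gaps by 0.2 kcal/mol, each taken without its sign; in eight of ten pairs the gap moves by 0.4 kcal/mol at most; the order that is called in the gas phase, in 110 pairs, stands in the conductor-like model of acetonitrile in 108, is turned round in none and is too close to call in 2; this pair is among those counted.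

If a further pair of this class is in question, carry the gap over from the gas phase to the conductor-like model of acetonitrile unchanged and allow 0.4 kcal/mol, which covers eight cases of ten; the barriers themselves move no further in this class: 0.2 kcal/mol in the median against 0.2 kcal/mol; what is counted is what the change of medium does to a pair's gap, not the error of the continuum model.

Here the gap moves by 0.3 kcal/mol, which is within the allowance of 0.4 kcal/mol; the 3-nitrophenyl member has the lower barrier in the gas phase and in the conductor-like model of acetonitrile alike: the order holds.

How often such an estimate holds was counted on some computed cases of the class; for further cases it may hold less often.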